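I have one saddle point and several levels of theory: how far does the barrier of this step differ from level to level?

Let us begin with the drawing, `[CH2:4]=[NH+:3][CH2-:1].Fc1ccccc1C[C:5]#[CH:2]>>Fc1ccccc1C[C:5]1=[CH:2][CH2:4][NH:3][CH2:1]1`. On the left stands `[CH2:4]=[NH+:3][CH2-:1]`, a chain of three heavy atoms. C4 and C1 are its two ends, each a methylene carbon. N3, between them, bears one hydrogen and the positive charge, and C1 bears the negative charge. The partner `[CH:2]#[C:5]Cc1ccccc1F` is a terminal alkyne: C2 carries a hydrogen, and C5 carries a methylene group that leads to a benzene ring, with a fluorine next to the ring carbon that bears that methylene group.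

As drawn, from left to right, this step is a 1,3-dipolar cycloaddition of an azomethine ylide to an alkyne.

On the right side, in `Fc1ccccc1C[C:5]1=[CH:2][CH2:4][NH:3][CH2:1]1`, C4-C2 and C1-C5 are new bonds, and they close a ring of five atoms. C4-N3 drops to a single bond, and C2-C5 is drawn double where it was drawn triple. At the saddle point, the reacting atoms form a ring of five atoms.

The saddle point and the minima on both sides were optimised at B3LYP-D3(BJ)/def2-SVP in gas phase, and each other level is a single point on those structures. Two questions are open. What does going to each other level do to the barrier? And how high is the barrier at each level?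

One convention covers the energies below: the level is B3LYP-D3(BJ)/def2-SVP in the gas phase, the energies are given in electronic energy and a barrier is counted from the complex of the two partners, unless something else is named.

Take the shifts in turn. Start with the same functional and basis set, leaving the dispersion term out. With B3LYP-D3(BJ)/def2-SVP as the reference, B3LYP/def2-SVP//B3LYP-D3(BJ)/def2-SVP moves the barrier, counted from the complex of the two partners, by no more than 0.7 kcal/mol, in electronic energy in the gas phase: the two values count as about the same. Next, the functional stays and the basis set changes. With B3LYP-D3(BJ)/def2-SVP as the reference, B3LYP-D3(BJ)/def2-TZVP//B3LYP-D3(BJ)/def2-SVP moves the barrier, counted from the complex of the two partners, by no more than 0.4 kcal/mol, in electronic energy in the gas phase: the two values count as about the same. The next level has another functional and another basis set. With B3LYP-D3(BJ)/def2-SVP as the reference, M06-2X/6-311+G(d,p)//B3LYP-D3(BJ)/def2-SVP moves the barrier, counted from the complex of the two partners, by no more than 0.2 kcal/mol, in electronic energy in the gas phase: the two values count as about the same. Then comes a level that keeps the basis set and has another functional. With B3LYP-D3(BJ)/def2-SVP as the reference, PBE0-D3(BJ)/def2-SVP//B3LYP-D3(BJ)/def2-SVP gives a barrier, counted from the complex of the two partners, that is 1.6 kcal/mol lower, in electronic energy in the gas phase. The remaining level again differs in both functional and basis set. With B3LYP-D3(BJ)/def2-SVP as the reference, ωB97X-D/6-311+G(d,p)//B3LYP-D3(BJ)/def2-SVP gives a barrier, counted from the complex of the two partners, that is 1.2 kcal/mol higher, in electronic energy in the gas phase.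

That leaves the barriers themselves, in the same order. Keeping the structures of the saddle point and of the minima on both sides as B3LYP-D3(BJ)/def2-SVP gave them, the barrier in electronic energy above the complex of the two partners in the gas phase is 7.0 kcal/mol at B3LYP-D3(BJ)/def2-SVP, 7.7 kcal/mol at B3LYP/def2-SVP, 7.4 kcal/mol at B3LYP-D3(BJ)/def2-TZVP, 7.2 kcal/mol at M06-2X/6-311+G(d,p), 5.4 kcal/mol at PBE0-D3(BJ)/def2-SVP and 8.2 kcal/mol at ωB97X-D/6-311+G(d,p).

Now the two ends of the path: how far apart do they lie at each level? The geometry's own level has a reaction energy that comes to -75.2 kcal/mol between the minima at the two ends of the path, in electronic energy at B3LYP-D3(BJ)/def2-SVP in the gas phase. Next in the same order comes a reaction energy that comes to -75.3 kcal/mol between the minima at the two ends of the path, in electronic energy at B3LYP/def2-SVP//B3LYP-D3(BJ)/def2-SVP in the gas phase. Then comes a reaction energy that comes to -71.5 kcal/mol between the minima at the two ends of the path, in electronic energy at B3LYP-D3(BJ)/def2-TZVP//B3LYP-D3(BJ)/def2-SVP in the gas phase. The calculation goes on with a reaction energy that comes to -77.6 kcal/mol between the minima at the two ends of the path, in electronic energy at M06-2X/6-311+G(d,p)//B3LYP-D3(BJ)/def2-SVP in the gas phase. Then stands a reaction energy that comes to -85.9 kcal/mol between the minima at the two ends of the path, in electronic energy at PBE0-D3(BJ)/def2-SVP//B3LYP-D3(BJ)/def2-SVP in the gas phase. The row closes with a reaction energy that comes to -81.3 kcal/mol between the minima at the two ends of the path, in electronic energy at ωB97X-D/6-311+G(d,p)//B3LYP-D3(BJ)/def2-SVP in the gas phase.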